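I look at the drawn reaction, `[CH:9](C(N1CCN(CC1)C(=O)Cn1c(n(c2c(n(cn2)C)c1=O)C)=O)=O)=[CH2:5].C1CC([C:1]#[N+:8][O-:3])CCC1>>C1CCCC([C:1]2=[N:8][O:3][C@@H:9](C(N3CCN(CC3)C(=O)Cn3c(n(C)c4c(c3=O)n(cn4)C)=O)=O)[CH2:5]2)C1`, and read off the neighbours of the reacting atoms. C9 carries one hydrogen and the carbonyl group of an amide. C5 is the methylene end of the same double bond, and it carries two hydrogens. C1 carries the cyclohexyl ring. N8 sits between C1 and O3. The formal positive charge stands on N8 and the formal negative charge on O3. The fused bicyclic part of the substrate is bonded to none of these atoms.

The drawing shows a cycloaddition of a nitrile oxide to a terminal alkene.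

Now I commit to the bonds. In the product, C5 is bonded to C1 and C9 is bonded to O3. So C5-C1 forms and C9-O3 forms. C5-C9 turns into a single bond. C1-N8 drops to a double bond. The product holds a new five-membered ring.

That leaves open questions. How long are the new bonds at the saddle point? Which of them has the greater bond order there? What is the barrier? Where does the step end? Both energies and geometries were taken from a neural network potential named OrbMol v2. The potential was fitted to ωB97M-V/def2-TZVPD. Geometries and energies both carry a correction from a small network taught on related steps at the potential's target DFT level.

For the bonds I read next, the charges and the Wiberg bond orders were taken from GFN2-xTB. I take the lengths first. The saddle point shows lengths of 2.08 Å for C5-C1 and 2.29 Å for C9-O3. Against these I set C5-C1 measuring 1.51 Å at the product end and C9-O3 measuring 1.44 Å at the path's end.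

Next I turn to the bond orders. The computation returns a C5-C1 bond order of 0.32 at the saddle and a C9-O3 bond order of 0.19. On the old bonds, the optimised structure has a C5-C9 bond order of 1.62, a C1-N8 bond order of 2.08 and an N8-O3 bond order of 1.37.

I move on to the energies. For what I say now, numbers mean gas-phase electronic energy, measured from the separate molecules.

How high, then? This step has a barrier that comes to 7.2 kcal/mol. And where does it end? I write down a reaction energy of -50.0 kcal/mol between the separated, relaxed molecules of the two sides. A single initial conformer underlies the barrier.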